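`CC(C)Oc1cnc(-c2nsc(N[c:2]3nccc[c:7]3[N:5]([CH3:1])[C:6](=[O:3])[CH:4]3CC3)n2)cc1C(F)(F)F`

A: A pyridine ring carrying an isopropoxy group and a trifluoromethyl group is joined directly to a thiadiazole ring. The thiadiazole's other ring carbon holds an amino link to C2 of a further pyridine ring, beside the ring nitrogen.

B: And on the neighbouring ring atom, C7?

A: C7 carries N5, which also holds the methyl carbon C1 and the carbonyl carbon C6. C6 bears O3 and the cyclopropane carbon C4. `CC(C)Oc1cnc(-c2nsc(N[c:2]3nccc[c:7]3[N:5]([CH3:1])[C:6](=[O:3])[CH:4]3CC3)n2)cc1C(F)(F)F`

B: What moves?

A: The step is a turn around the carbon-nitrogen bond of an N-aryl amide.

B: The turn runs about C6-N5, with the rings staying attached at C7.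

A: Energies and coordinates stem from OrbMol v2, a neural network potential.

B: The forecaster traced the barrier mainly to the lost donation from the nitrogen lone pair into the carbonyl. The electron-poor pyridine on N5, competing weakly for that lone pair, and the cyclopropyl group donating into the carbonyl, seemed to put the cost below that of a simple tertiary amide. Crowding in the planar amide, the forecaster judged, would be partly relieved on rotation. The start, with C1 beside O3 and the ring roughly perpendicular to the amide plane, seemed the usual form for such amides. At the transition state the forecaster pictured N5 pyramidalising, with the amino hydrogen on C2 perhaps adding a little stabilisation. The axis, the forecaster decided, would stretch to an almost single bond.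

A: The zero is the starting form, with gas-phase electronic energy. The rotation crosses a barrier of 15.8 kcal/mol. One initial conformer underlies the barrier.

B: And the far end of the path?

A: Counted from the start, the final form is 1.0 kcal/mol higher. That leaves a return barrier of 14.8 kcal/mol.

B: How did the forecast do on energy?

A: On the barrier the forecaster offered 14.5 kcal/mol, which is 1.3 kcal/mol too low.

B: And at the axis itself?

A: C6-N5 runs from 1.38 Å through 1.45 Å in the transition structure to 1.38 Å. For the axis at the transition state the guess was 1.44 Å, 0.01 Å too short.

B: How do the atoms around the axis travel?

A: The side of O3 is held by C1 in the form it leaves and by C7 in the form it reaches. The dihedral angle O3-C6-N5-C1 is about 0° in the form it leaves, 71° at the transition state and about 175° in the form it reaches. At the transition state the torsion O3-C6-N5-C7 comes to -61°; it is about -160° in the form it leaves and about -5° in the form it reaches. At the saddle point C1 and C7 straddle the carbonyl plane and lean toward O3.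

B: What happens at N5?

A: At the transition state the total of the bond angles around N5 comes to about 340°; it is 357° in the form it leaves and 360° in the form it reaches. The tilt about C7-N5, counted from flat, moves from about 65° through about 65° at the saddle point to about 55°. Just one of the two ways over the top was followed.

B: And the other bonds at C6?

A: C6-C4 goes from 1.49 Å in the form it leaves to 1.47 Å in the transition structure and to 1.49 Å in the form it reaches. At the saddle point C6-O3 comes to 1.21 Å; it is 1.22 Å in the form it leaves and 1.22 Å in the form it reaches.

B: What stands behind these energies?

A: The potential aims to copy ωB97M-V/def2-TZVPD.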